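`CO[C:8]([O:5][C@@H:9](c1ccccn1)[CH:1]=[CH2:7])=[CH2:3]`

A: The ring of atoms in which the bonds change runs C3, C8, O5, C9, C1, C7, six reacting atoms at the saddle point of this step: `CO[C:8]([O:5][C@@H:9](c1ccccn1)[CH:1]=[CH2:7])=[CH2:3]>>CO[C:8](=[O:5])[CH2:3][CH2:7]/[CH:1]=[CH:9]\c1ccccn1`.

B: Walk me round it from the drawing.

A: In the reactant, C8 carries the methoxy group, the methylene end C3 and O5. O5 is joined to C9, which bears the pyridine ring and the vinyl group made of C1 and C7.

B: Which bonds have to change to reach the product?

A: C3-C7 forms and O5-C9 breaks. C8-O5 rises to a double bond and C3-C8 drops to a single bond. On the other side of the ring's drawn atoms, C9-C1 rises to a double bond and C1-C7 drops to a single bond. The step drawn here, read from left to right, is a Claisen-type [3,3]-sigmatropic rearrangement of an allyl vinyl or allyl aryl ether, sulfide or amine.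

B: Where was the geometry found?

A: The saddle point and the minima on both sides were optimised at B3LYP-D3(BJ)/def2-SVP in the gas phase, and the saddle point is a chair. Every other level is a single point on those geometries.

B: How high is the barrier at the geometry's own level, what do the other levels give for it, and what becomes of the reaction energy?

A: Energies are given in electronic energy at B3LYP-D3(BJ)/def2-SVP in the gas phase and a barrier is counted from the reactant at its lowest located minimum, unless something else is named. The step has a barrier that comes to 19.2 kcal/mol in electronic energy above the reactant at its lowest located minimum at B3LYP-D3(BJ)/def2-SVP in the gas phase.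

B: And at B3LYP/def2-SVP?

A: That single point yields a barrier that comes to 22.8 kcal/mol in electronic energy above the reactant at its lowest located minimum at B3LYP/def2-SVP//B3LYP-D3(BJ)/def2-SVP in the gas phase.

B: And at M06-2X/6-311+G(d,p)?

A: This single point yields a barrier that comes to 26.3 kcal/mol in electronic energy above the reactant at its lowest located minimum at M06-2X/6-311+G(d,p)//B3LYP-D3(BJ)/def2-SVP in the gas phase.

B: Now the reaction energies, level by level in that order.

A: The step as drawn has a reaction energy of -39.3 kcal/mol in electronic energy between the reactant and the product, each at its lowest located minimum at B3LYP-D3(BJ)/def2-SVP in the gas phase. Next comes a reaction energy of -37.1 kcal/mol in electronic energy between the reactant and the product, each at its lowest located minimum at B3LYP/def2-SVP//B3LYP-D3(BJ)/def2-SVP in the gas phase. The third entry is a reaction energy of -36.4 kcal/mol in electronic energy between the reactant and the product, each at its lowest located minimum at M06-2X/6-311+G(d,p)//B3LYP-D3(BJ)/def2-SVP in the gas phase.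

B: What separates each barrier from the one at the geometry's own level?

A: From B3LYP-D3(BJ)/def2-SVP to B3LYP/def2-SVP//B3LYP-D3(BJ)/def2-SVP the barrier, counted from the reactant at its lowest located minimum, rises by 3.6 kcal/mol; both barriers are in electronic energy in the gas phase.

B: And for the remaining level?

A: From B3LYP-D3(BJ)/def2-SVP to M06-2X/6-311+G(d,p)//B3LYP-D3(BJ)/def2-SVP the barrier, counted from the reactant at its lowest located minimum, rises by 7.1 kcal/mol; both barriers are in electronic energy in the gas phase.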